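The formyl member: `Br[C:6]#[N+:2][O-:5].C[C:9](C)=[CH:7]C=O>>C[C:9]1(C)[C:6](Br)=[N:2][O:5][C@H:7]1C=O`

The phenyl member: `Br[C:6]#[N+:2][O-:5].C[C:9](C)=[CH:7]c1ccccc1>>C[C:9]1(C)[C:6](Br)=[N:2][O:5][C@H:7]1c1ccccc1`

Taken from left to right as drawn, the one reaction is a 1,3-dipolar cycloaddition of a nitrile oxide to an alkene and so is the other.

Same in both reactions: the left-hand side holds one nitrile oxide, with bromine on C6, C6 triple-bonded to N2, N2 bonded to O5, a positive formal charge on N2 and a negative one on O5. Its partner in both is an alkene: C9 carries two methyl groups and is double-bonded to C7, and C7 carries one hydrogen. The right-hand side is a single molecule, built on a five-membered ring that runs C9, C6, N2, O5, C7 and back to C9. It has two bonds that the left-hand side lacks: C6-C9 forms and O5-C7 forms. C9-C7 drops to a single bond, C6-N2 is drawn double on the right-hand side, and both formal charges are gone.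

The one group that changes is the one on C7: the formyl member has a formyl group there, the phenyl member a phenyl group. On the left-hand side the group sits directly on C7, one end of the double bond to C9. On the right-hand side it sits on that same atom, now a ring carbon bonded to O5 and C9. Either way it stands on an atom whose bonds change.

The structures of reactants and products were optimised once, at B3LYP-D3(BJ)/def2-SVP, and both levels use them; which member has the lower, that is the more negative, reaction energy is said only for differences above 1.0 kcal/mol; the reaction energies compared are electronic ones, for the gas phase; either member's reaction energy is a difference between the separate, relaxed molecules of the two sides: right-hand side less left-hand side.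

At M06-2X/def2-TZVP the formyl member shows a reaction energy of -49.7 kcal/mol, the phenyl member one of -53.8 kcal/mol; the difference comes to 4.1 kcal/mol, and the lower value belongs to the phenyl member.

At ωB97M-V/def2-TZVP the reaction energy of the formyl member is -53.5 kcal/mol and that of the phenyl member -58.5 kcal/mol: a difference of 5.0 kcal/mol, and the phenyl member lies lower.

On paper, the phenyl member's reaction forwards and the formyl member's backwards add up to an exchange, whose energy is the phenyl member's reaction energy less the formyl member's.

The shifts from M06-2X/def2-TZVP to ωB97M-V/def2-TZVP are -3.8 kcal/mol (the formyl member) and -4.7 kcal/mol (the phenyl member); the difference between the two changes by 0.9 kcal/mol, from -4.1 kcal/mol to -5.0 kcal/mol.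

Within the class (865 counted pairs from 961 reactions), by size, reaction energies shift by 4.3 kcal/mol in the median and differences change by 0.3 kcal/mol; eight in ten differences change by no more than 0.7 kcal/mol; ranking is possible at M06-2X/def2-TZVP for 595 pairs: at ωB97M-V/def2-TZVP the ranking comes out the same in 561, opposite in none, too close to call in 34; that count includes this pair.

For one more pair from the class, the difference at M06-2X/def2-TZVP serves as the estimate at ωB97M-V/def2-TZVP, to within 0.7 kcal/mol eight times out of ten; of the 595 ranked pairs the ranking survives in 561; one reaction energy alone shifts by 4.3 kcal/mol in the median, at least double the 0.3 kcal/mol of a difference; what is measured is the change of level, not the error of either level.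

For this pair the rule is off by 0.9 kcal/mol, a miss outside the 0.7 kcal/mol that covers eight pairs in ten; the phenyl member stays the lower member, at M06-2X/def2-TZVP and at ωB97M-V/def2-TZVP.

How often such an estimate holds was counted on some computed cases of the class; for further cases it may hold less often.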